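`O=[C:4]1[CH:1]=[C:3](F)[C@H:2]1Cl`

Which bonds have to be made and broken among C1, C2, C3 and C4? Read the reaction as drawn, with those labels on it: `O=[C:4]1[CH:1]=[C:3](F)[C@H:2]1Cl>>O=[C:4]=[CH:1]/[C:3](F)=[CH:2]\Cl`. As drawn, from left to right, this step is an electrocyclic ring opening of a cyclobutenone to a vinylketene. What do you cut? C4-C2 breaks. What happens to the remaining links? C4-C1 rises to a double bond, C3-C2 rises to a double bond, and C1-C3 drops to a single bond. Your reactant is a four-membered ring with C4 as its ketone carbon. C1 carries a hydrogen, C3 carries fluorine, and C2, a stereocentre, carries hydrogen and chlorine. Your product is an open chain, with C4 as the central ketene carbon between oxygen and C1. What does the drawing fix across C3-C2? The chlorine stands on the side of C1, opposite the fluorine. The geometries are those optimised in the gas phase, and a solvent model enters by single-point energies on them; the level is B3LYP-D3(BJ)/def2-SVP throughout, and the kind of energy is electronic; a barrier is counted from the reactant at its lowest located minimum. This step's barrier is 27.4 kcal/mol in the gas phase and 28.5 kcal/mol in a conductor-like polarizable continuum model of toluene; the shift with the change of medium is +1.1 kcal/mol. In the class as counted, 919 steps, the shift of the barrier has +0.8 kcal/mol as its median and +0.3 kcal/mol to +1.1 kcal/mol as the span of eight in ten; this step is one of the counted; it lies at the upper edge of that span. Should a further step of the class come up, the estimate of the barrier in the conductor-like model of toluene is the value in the gas phase plus 0.8 kcal/mol, in most cases within 0.5 kcal/mol, the farthest that the span runs from its median; the margin tells how well the one medium's barrier can stand in for the other's, nothing on the continuum model's accuracy; the margin of this class is larger than half of its median shift (0.5 kcal/mol against 0.8 kcal/mol): in eight of ten counted steps the barrier shifts the same way, by +0.3 kcal/mol at one end and +1.1 kcal/mol at the other. For the step at hand, 27.4 kcal/mol plus 0.8 kcal/mol gives 28.2 kcal/mol, and the calculation in the conductor-like model of toluene has 28.5 kcal/mol, a distance of 0.3 kcal/mol, inside the margin; had nothing been added, 1.1 kcal/mol would lie between the two.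

How often such an estimate holds was counted on some computed cases of the class; for further cases it may hold less often.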